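Student: What does `CC(=O)[N-:9]/[N+:3](C)=[N:4]/C.C/[CH:1]=[CH:6]/C>>CC(=O)[N:9]1[N:3](C)[N:4](C)[C@H:1](C)[C@H:6]1C` cost in energy, and what does its transition state look like?

Tutor: The forecaster thought that the negative charge on N9 would be shared with the acetyl carbonyl. Let us keep that thought in hand and read the drawing with care. The step drawn here, read from left to right, is a 1,3-dipolar cycloaddition of an azimine to an alkene. Partner A is `C/[N:4]=[N+:3](\C)[N-:9]C(C)=O`, which bears N3, N4 and N9, and partner B is `C/[CH:1]=[CH:6]/C`, which bears C1 and C6. In partner A the chain of three nitrogens runs N4, N3, N9. N3 carries the formal positive charge and a methyl group, N4 carries a methyl group, and N9 carries the formal negative charge and the acetyl group. In partner B, C1 and C6 are joined by the double bond, and each bears a methyl group. Two bonds form, N4-C1 and N9-C6. N4-N3 drops to a single bond, and C1-C6 drops to a single bond. The product is a five-membered ring of three nitrogens and two carbons.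

Now let us go back to the forecaster. The forecaster reasoned that the acetyl group would pull electron density out of N9. The forecaster expected the filled orbital of partner B to meet the empty orbital of partner A. It argued that the acetyl group would lower that empty orbital and that N4, beside the positive N3, would be the more electrophilic end. The forecaster concluded that N4-C1 should be the more advanced of the two new bonds at the saddle point. It expected N9-C6 to be the longer of the two lengths. On the energy, the forecaster thought that a reactive three-nitrogen partner would help. It judged the alkene unactivated and expected the amide delocalization to be partly broken. It assumed a large entropic cost for bringing two molecules together. The forecaster pictured the ring as partly formed and the C1-C6 bond as still largely double at the saddle point, and it concluded that the transition state would be central.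

Everything so far came from the drawing; from here on the numbers come from the calculation. The saddle point has a single imaginary frequency of 347i cm-1, and the path has a single stage. Take the bond from N4 to C1: the optimised structure has N4-C1 measuring 2.11 Å at the transition state. The forecast of 2.15 Å for N4-C1 is 0.04 Å longer than the calculated value and counts as a hit. The other new bond appears as N9-C6 measuring 2.11 Å. The forecast of 2.35 Å for N9-C6 is 0.24 Å longer than the calculated value. N4-C1 at the transition state, 2.11 Å, and N9-C6, 2.11 Å, are about the same.

How far has each bond travelled? The bond orders are of Wiberg's kind, in the IAO basis, at B3LYP-D3(BJ)/def2-SVP. The two new bonds show N4-C1 with a bond order of 0.41 at the transition state and N9-C6 with a bond order of 0.37. The bonds that begin as multiple bonds show N4-N3 with a bond order of 1.31 and C1-C6 with a bond order of 1.42. Along the path N4-C1 and N9-C6 change together. N4-C1 makes up 60% of the stretching of the two forming bonds in the imaginary mode, while N9-C6 makes up 40% of the stretching of the two forming bonds in the imaginary mode. N4-C1 has covered 41% of the way to its product bond order at the transition state, and N9-C6 has covered 39% of the way to its product bond order. N4-C1 and N9-C6 are about equally far along at the transition state. On average the two forming bonds stand at 40% of their change in bond order at the transition state, with a synchronicity of 0.97 at the transition state. The blind forecast that the transition state would be central does not hold: the saddle point is early. Then the ring is closed, with N4-C1 measuring 1.46 Å at the product end of the path and N9-C6 measuring 1.48 Å.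

Student: And how high is the climb?

Tutor: One convention covers the energies from here on: energies are given in free energy (harmonic, 1 M) at ωB97M-V/def2-TZVP//B3LYP-D3(BJ)/def2-SVP in the gas phase, unless something else is named, and a barrier is counted from the separated molecules. Comparing the two ends of the step, the calculation has a reaction energy of -28.9 kcal/mol in free energy (harmonic, 1 M) between the separate, relaxed molecules of the two sides at ωB97M-V/def2-TZVP//B3LYP-D3(BJ)/def2-SVP in the gas phase. The climb itself can be split into the cost of distorting each partner and the return from their interaction: the 10.1 kcal/mol of electronic energy to distort partner A, the 12.1 kcal/mol of electronic energy to distort partner B and the electronic interaction energy of -14.3 kcal/mol between them add up to the barrier of 7.9 kcal/mol in electronic energy above the separated molecules at B3LYP-D3(BJ)/def2-SVP in the gas phase. The electronic distortion energy of partner B at B3LYP-D3(BJ)/def2-SVP in the gas phase, 12.1 kcal/mol, is larger than that of partner A, 10.1 kcal/mol. The surrounding medium comes next. Going from the gas phase to the SMD (solvation model based on density) continuum model of toluene at B3LYP-D3(BJ)/def2-SVP, in electronic energy, raises the barrier, counted from the separated molecules, by 1.7 kcal/mol. Going from the gas phase to the SMD (solvation model based on density) continuum model of acetonitrile at B3LYP-D3(BJ)/def2-SVP, in electronic energy, raises the barrier, counted from the separated molecules, by 3.6 kcal/mol. Now for the free-energy barrier itself. The barrier in free energy (harmonic, 1 M) above the separated molecules in the gas phase, always with the saddle point and the minima on both sides as optimised at B3LYP-D3(BJ)/def2-SVP, comes to 21.5 kcal/mol at B3LYP-D3(BJ)/def2-SVP, 27.4 kcal/mol at B3LYP-D3(BJ)/def2-TZVP, 29.5 kcal/mol at M06-2X/def2-TZVP, 29.7 kcal/mol at ωB97X-D/def2-TZVP and 29.1 kcal/mol at ωB97M-V/def2-TZVP. The blind forecast of 28.0 kcal/mol for the barrier in free energy (harmonic, 1 M) above the separated molecules at ωB97M-V/def2-TZVP//B3LYP-D3(BJ)/def2-SVP in the gas phase lies 1.1 kcal/mol under the calculated value and counts as a hit.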